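`Br[c:7]1[cH:2][cH:4]o[cH:6]1.C1CC1[CH:8]=[O:3]>>Br[C:7]1=[CH:2][C@@H:4]2O[C@H:6]1[C@H:8](C1CC1)[O:3]2`

`CO[c:7]1[cH:2][cH:4]o[cH:6]1.C1CC1[CH:8]=[O:3]>>CO[C:7]1=[CH:2][C@H:4]2O[C@@H:6]1[C@@H:8](C1CC1)[O:3]2`

As drawn, from left to right, either reaction is a hetero-Diels-Alder reaction of a diene with a heterodienophile.

The single change between the two structures is the group on C7: the bromo member carries a bromo group there, the methoxy member a methoxy group. In each member the diene is a furan ring whose ring oxygen is bonded to C4 and C6, with C2 and C7 as the two inner carbons. The heterodienophile in both is the same aldehyde, cyclopropanecarbaldehyde, with its carbonyl group C8-O3 and a cyclopropyl ring on C8. Two bonds form in each reaction: C6-C8 and C4-O3. None breaks outright. C8-O3 drops to a single bond, as do C6-C7 and C2-C4 in the furan ring, and C7-C2 rises to a double bond. The varied group stands on neither of the furan carbons that take a new bond: C7 is directly bonded to C6, one of those two atoms, and lies two bonds from C4. Each product is a bridged bicycle with C4 and C6 as bridgeheads: the ring oxygen is one bridge, C2 and C7 are a second with their double bond and the varied group on C7, and C8 and O3 are the third, with the cyclopropyl ring on C8.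

The zero of both barriers is the separated molecules; the geometries come from the gas phase for both media; the kind of energy and the level stay the same throughout: electronic energy, at B3LYP-D3(BJ)/def2-SVP; at 1.0 kcal/mol or less a gap counts as too close to call. In the gas phase the barrier is 25.4 kcal/mol for the bromo member and 21.6 kcal/mol for the methoxy member, a gap of 3.8 kcal/mol with the methoxy member as the lower. In a conductor-like polarizable continuum model of acetonitrile the calculation gives 25.6 kcal/mol for the bromo member and 20.4 kcal/mol for the methoxy member, a gap of 5.2 kcal/mol with the methoxy member as the lower. Set against the gas phase, the conductor-like model of acetonitrile moves the bromo member's barrier by +0.2 kcal/mol and the methoxy member's by -1.2 kcal/mol; the methoxy member's barrier less the bromo member's makes a gap of -3.8 kcal/mol before the change and of -5.2 kcal/mol after, a move of 1.4 kcal/mol. For the 501 pairs counted in this class, which 513 reactions make up, by size, the median move is 0.9 kcal/mol for a barrier and 0.6 kcal/mol for a gap, and eight gaps of ten move by 1.3 kcal/mol or less; among the 350 pairs with a called gap in the gas phase the order is the same in the conductor-like model of acetonitrile for 322, the other way round for none and too close to call for 28; the count takes in this pair too. When a further pair of the class is taken up, the gap in the conductor-like model of acetonitrile is usually found within 1.3 kcal/mol of the gap in the gas phase; the barriers themselves move somewhat further: 0.9 kcal/mol in the median against 0.6 kcal/mol, less than twice as far; these numbers are on the change of medium alone, not on how true the continuum model is. This pair's own move of the gap, 1.4 kcal/mol, lies beyond the 1.3 kcal/mol that covers eight cases of ten; the order of the two holds, with the methoxy member the lower in the gas phase as in the conductor-like model of acetonitrile.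

How often such an estimate holds was counted on some computed cases of the class; for further cases it may hold less often.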